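Notes to self on the ynamide propargyl vinyl ether case. What the forecaster could see: the two drawn structures, the list of bonds that change, and the kind of calculation that was asked for. What it could not see: any energy, any length, any bond order. The reactant is `CC(=O)N(C)[C:6]#[C:4][CH2:3][O:5][CH:1]=[CH2:7]` and the product is `CC(=O)N(C)[C:6]([CH2:7][CH:1]=[O:5])=[C:4]=[CH2:3]`.

Reading the drawing myself. C7 is the terminal methylene of the vinyl group, C1 is the carbon next to it, and C1 is bonded to the ether oxygen O5. O5 is bonded to the methylene C3, C3 to the alkyne carbon C4, and C4 to C6. C6 carries the nitrogen, which in turn bears a methyl group and an acetyl group. On the way to the product C7-C6 forms and O5-C3 breaks. In the drawn product C1-O5 rises to a double bond, which is the aldehyde. C7-C1 drops to a single bond. The old alkyne ends up as an allene running over C3, C4 and C6. The reacting atoms C6, C4, C3, O5, C1 and C7 form a ring of six atoms at the transition state.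

Now the forecast. The forecaster reasoned that everything would happen in one cyclic shift over these six atoms. It thought the group that matters would be the acylated nitrogen on C6. The forecaster argued that the nitrogen lone pair should feed the alkyne and should steady positive character while the ether bond loosens at the other end of the ring. The forecaster pictured a polarised transition state with a cation-like carbon end and an enolate-like oxygen end. It reasoned that this polarisation should bring the barrier down from its estimate for a parent ether lacking the nitrogen, and that the acetyl group should damp the donation. The resulting barrier was expected to be within reach of mild heating. On geometry, the forecaster expected a dissociative bias, with the oxygen-carbon bond stretched and the new carbon-carbon contact still long. The forecaster judged that one bond would be about midway in breaking and the other about midway in forming, so that the transition state should lie in the middle of the path.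

On to the computed side, geometry to begin with. As for the course of the path, the path has a single stage. The saddle point carries a single imaginary frequency of 489i cm-1. In that mode C7-C6 makes up 48% of the stretching of the two forming and breaking bonds in the imaginary mode, and O5-C3 makes up 52% of the stretching of the two forming and breaking bonds in the imaginary mode.

The new carbon-carbon contact: the optimised saddle point has C7-C6 measuring 2.23 Å at the transition state, against C7-C6 measuring 1.52 Å at the product end of the path. The blind forecast of 2.25 Å for C7-C6 at the transition state was 0.02 Å too long, which counts as a hit.

Then the ether bond. It starts as O5-C3 measuring 1.42 Å at the reactant end of the path, and the saddle point shows O5-C3 measuring 1.87 Å at the transition state. For this length, the forecast of 1.95 Å for O5-C3 was 0.08 Å too long, which counts as a hit.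

Energy next, and a convention is needed for that: unless something else is named, an energy here is a free energy (harmonic, 1 M) at ωB97M-V/def2-TZVP on geometries from B3LYP-D3(BJ)/def2-SVP in the gas phase, and a barrier is counted from the reactant at its lowest located minimum. The reaction energy is worth noting for later; the calculation gives a reaction energy in free energy (harmonic, 1 M) between the separate, relaxed molecules of the two sides at ωB97M-V/def2-TZVP//B3LYP-D3(BJ)/def2-SVP in the gas phase that comes to -20.4 kcal/mol. The climb comes out as a barrier in free energy (harmonic, 1 M) above the reactant at its lowest located minimum at ωB97M-V/def2-TZVP//B3LYP-D3(BJ)/def2-SVP in the gas phase that comes to 30.7 kcal/mol. On the height: the blind forecast of 24.0 kcal/mol for the barrier in free energy (harmonic, 1 M) above the reactant at its lowest located minimum at ωB97M-V/def2-TZVP//B3LYP-D3(BJ)/def2-SVP in the gas phase was 6.7 kcal/mol too low.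

The remaining question is where on the path the saddle point lies. A word on definitions: the charges are IAO charges and the bond orders are of Wiberg's kind, in the IAO basis, at B3LYP-D3(BJ)/def2-SVP. The two main bonds appear as C7-C6 with a bond order of 0.31 at the transition state and O5-C3 with a bond order of 0.46. The bonds around the ring that only change order come as C1-O5 with a bond order of 1.38, C3-C4 with a bond order of 1.43 and C7-C1 with a bond order of 1.51, and the old alkyne as C4-C6 with a bond order of 2.25. In terms of progress, C7-C6 stands at 31% of its change in bond order, while O5-C3 stands at 51% of its change in bond order. Also worth writing down: on average the two forming and breaking bonds stand at 41% of their change in bond order. Concerning the position, the blind forecast that the transition state would be central holds: this is a central transition state.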